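Start with what is drawn. The dipole `Br[C:5]#[N+:6][O-:3]` carries a bromine on C5, and its chain runs from C5 through N6 to the terminal oxygen O3, which bears the formal negative charge. The alkene `O=C[C:9](F)=[CH2:4]` has a fluorine and a formyl group on C9, while C4 is a plain methylene end. To reach `O=C[C@:9]1(F)[C:5](Br)=[N:6][O:3][CH2:4]1`, C5-C9 forms and O3-C4 forms, and the reacting atoms make a ring of five atoms at the saddle point, with the formyl carbonyl group s-cis to the reacting double bond.

The forecaster reasoned that the conjugated formyl group would take up charge from the dipole and so ease the approach. It reasoned that the bromine on the dipole carbon should push the barrier up again slightly. The forecaster expected a strong release of energy, because it thought that two pi bonds would be traded for two sigma bonds in an easy ring.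

Now an energy is needed, and a convention with it: unless something else is named, an energy here is an electronic energy at ωB97M-V/def2-TZVP on geometries from B3LYP-D3(BJ)/def2-SVP in the gas phase, and a barrier is counted from the separated molecules. For the climb to the saddle point the calculation finds a barrier in electronic energy above the separated molecules at ωB97M-V/def2-TZVP//B3LYP-D3(BJ)/def2-SVP in the gas phase that comes to 12.2 kcal/mol. The blind forecast of 12.5 kcal/mol for the barrier in electronic energy above the separated molecules at ωB97M-V/def2-TZVP//B3LYP-D3(BJ)/def2-SVP in the gas phase was 0.3 kcal/mol too high, which counts as a hit. On the energy of the whole step, the blind forecast of -45.0 kcal/mol for the reaction energy in electronic energy between the separate, relaxed molecules of the two sides at ωB97M-V/def2-TZVP//B3LYP-D3(BJ)/def2-SVP in the gas phase was 7.0 kcal/mol too high.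

That is only one way of quoting this saddle point. Take the vibrations in at their simplest: going from electronic energy to electronic energy with zero-point energy at B3LYP-D3(BJ)/def2-SVP in the gas phase moves the barrier, counted from the separated molecules, by 0.5 kcal/mol, which counts as about the same. One kind further, going from electronic energy to enthalpy at B3LYP-D3(BJ)/def2-SVP in the gas phase moves the barrier, counted from the separated molecules, by 0.3 kcal/mol, which counts as about the same. The free energy is another matter: going from electronic energy to free energy (harmonic, 1 atm) at B3LYP-D3(BJ)/def2-SVP in the gas phase raises the barrier, counted from the separated molecules, by 12.5 kcal/mol. With the softest vibrations handled differently, the optimised structures yield a barrier in free energy (low modes after Grimme, 1 atm) above the separated molecules at ωB97M-V/def2-TZVP//B3LYP-D3(BJ)/def2-SVP in the gas phase that comes to 24.6 kcal/mol.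

What remains is the standard state. The standard state of a free energy for dissolved species is a fixed reference concentration of one mole per litre for every species, in place of the reference pressure used for a gas. Quoted that way, the same saddle point has a barrier in free energy (low modes after Grimme, 1 M) above the separated molecules at ωB97M-V/def2-TZVP//B3LYP-D3(BJ)/def2-SVP in the gas phase that comes to 22.7 kcal/mol.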